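What gap lies between two kinds of calculation for the barrier of the step `CCS[C@H]1C[C@H:5]2[CH:8]=[CH:6][C@@H:1]1[C:2](=O)[O:4]2>>O=[C:2]=[O:4].CCS[C@H]1C[CH:5]=[CH:8][CH:6]=[CH:1]1`, where does this step stand among its like, and what is to be allowed for on a next step? Two bonds have to be broken, C1-C2 and C5-O4, and every bond made is a second bond between atoms already joined. The step drawn here, read from left to right, is a retro-Diels-Alder loss of carbon dioxide from the bicyclic adduct of a 2-pyrone and an alkene. The reactant `CCS[C@H]1C[C@H:5]2[CH:8]=[CH:6][C@@H:1]1[C:2](=O)[O:4]2` has three two-atom bridges between the bridgehead carbons C1 and C5, each of which bears one hydrogen. One bridge is the C6-C8 double bond. The second is the ester link, with the carbonyl carbon C2 on C1 and the ring oxygen O4 on C5. The third is saturated, with the carbon bearing the ethylthio group on C1 and a methylene on C5. Any two bridges close a six-membered ring. O4-C2 rises to a double bond in the carbon dioxide `O=C=O`. C1-C6 and C8-C5 rise to double bonds and C6-C8 drops to a single bond, giving the six-membered ring diene `CCS[C@@H]1C=CC=CC1`. The geometries come from B3LYP-D3(BJ)/def2-SVP; the barriers, electronic energies in the gas phase, count from the reactant at its lowest located minimum. At M06-2X/def2-TZVP this step's barrier is 38.6 kcal/mol, at ωB97M-V/def2-TZVP 38.2 kcal/mol: a move by -0.4 kcal/mol. The class's own record, 244 steps computed alike: a median move of -0.5 kcal/mol, eight of ten from -0.7 kcal/mol to -0.2 kcal/mol: this step lies inside that span. Take the barrier at M06-2X/def2-TZVP of a next step computed alike and add the median of its class; the barrier at ωB97M-V/def2-TZVP should lie within 0.3 kcal/mol of that: the sum lay that near in eight of ten or more of the steps counted. Taken as it is, this step's barrier at M06-2X/def2-TZVP misses the one at ωB97M-V/def2-TZVP by 0.4 kcal/mol; with the median added it reads 38.1 kcal/mol and misses by 0.1 kcal/mol: within the allowance. This step belongs to the 244 steps counted.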